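`c1cc([C:7]#[N+:5][N-:1][CH:9]=[CH2:8])co1`

A furan ring sits on C7, joined through a ring carbon that has no bond to the ring oxygen, and a vinyl group sits on N1, with C9 as its attached carbon and the methylene C8 as its terminal carbon, in the step drawn as `c1cc([C:7]#[N+:5][N-:1][CH:9]=[CH2:8])co1>>c1cc([C:7]2=[N:5][N:1]=[CH:9][CH2:8]2)co1`. As drawn, from left to right, this step is a 1,5-electrocyclisation of an N-vinyl nitrile imine. The left side, `[CH2:8]=[CH:9][N-:1][N+:5]#[C:7]c1ccoc1`, is an open chain: C7 is triple-bonded to N5, N5 carries a formal positive charge, N1 carries a formal negative charge, and C9 is double-bonded to C8. The right side, `[CH:9]1=[N:1][N:5]=[C:7](c2ccoc2)[CH2:8]1`, is a five-membered ring holding three carbons and two nitrogens. The new bond is C7-C8, between the carbon that bears the furan ring and the methylene carbon, and it closes the ring. As drawn, one bond forms and none breaks. N1-C9 rises to a double bond. C9-C8 drops to a single bond. C7-N5 stands as a triple bond on the left and as a double bond on the right. The right side carries no formal charge at N5 or N1. In this class one molecule becomes another; both reaction energies are taken between the reactant and the product, each at its lowest located minimum, the reactant side's energy being taken off the product side's; geometries, harmonic frequencies and energies are all computed at B3LYP-D3(BJ)/def2-SVP in the gas phase. This step has an electronic reaction energy of -38.4 kcal/mol; with zero-point energy it stands at -37.1 kcal/mol: a correction of +1.3 kcal/mol. Zero-point energy is what vibrations hold even at absolute zero; as many molecules leave as entered, and what changes is how stiff the vibrations are. Over 14,077 computed steps of every class in which one molecule becomes another (up to 26 non-hydrogen atoms), the middle one of the corrections is 0.0 kcal/mol; four in five stay between -0.9 kcal/mol and +1.8 kcal/mol; for a step whose class is not counted, that gives: the electronic reaction energy as it stands, margin 1.8 kcal/mol. In this one class 133 steps are counted: median correction +1.5 kcal/mol, four fifths of them between +1.2 kcal/mol and +1.7 kcal/mol; the step told here stands inside that range. The reaction energy with zero-point energy of a further step of this class is estimated by its electronic reaction energy plus 1.5 kcal/mol, the margin being 0.3 kcal/mol, as far as that range reaches from the median; the two margins come from how far the corrections scatter; the error of the level itself is in neither. This step by the coarser rule: -38.4 kcal/mol unchanged, against -37.1 kcal/mol from the calculation, a gap of 1.3 kcal/mol, inside that rule's margin of 1.8 kcal/mol. Worked with the class's median, -38.4 kcal/mol plus 1.5 kcal/mol comes to -36.9 kcal/mol, 0.2 kcal/mol from the computed -37.1 kcal/mol, inside the class's margin of 0.3 kcal/mol; on this step the class's rule is the closer of the two. This step's electronic reaction energy is better taken from ωB97M-V/def2-TZVP, which on the same geometries gives -50.0 kcal/mol.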